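Groups on the reacting atoms first, read straight off the drawing: `C/[C:5](=[N:1]\C1OCCO1)[O:2][c:3]1ccccc1>>C[C:5]([N:1](C1OCCO1)[c:3]1ccccc1)=[O:2]`. C5 carries a methyl group and is also the carbon joined to both N1 and O2. N1 has one substituent besides C5, and that is a saturated ring attached through its carbon lying between two oxygens. O2 bridges C5 and C3. C3 belongs to a phenyl ring with no other substituent on it. The step drawn here, read from left to right, is a Chapman rearrangement.

Note for later, the ring on nitrogen: it has five atoms, three carbons and two oxygens, with a two-carbon bridge joining the oxygens on the side away from the point of attachment. The carbon at the point of attachment bears one hydrogen.

Now the account of the step, left to right. It starts from one molecule and ends in one molecule, with the same atoms on both sides and no partner coming in. On the left the double bond lies between C5 and N1, and O2 holds one single bond to C5 and one to C3. The phenyl group therefore sits on oxygen. On the right the phenyl group sits on nitrogen, and O2 is a carbonyl oxygen with C5 as its one neighbour. Four bonds change. C3-N1 forms. C3-O2 breaks. In the same step, O2-C5 rises to a double bond and C5-N1 drops to a single bond.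

What stays put: the methyl group remains on C5, the ring with two oxygens remains on N1, and no hydrogen moves anywhere. C3 swaps its oxygen neighbour for a nitrogen neighbour, while the other five carbons of the phenyl ring keep their bonds as drawn.

So the product is an amide. Its nitrogen N1 holds three single bonds to carbon: one to the acetyl carbon C5, one to the phenyl carbon C3, and one to the carbon of the ring with two oxygens.

A bond's progress is the share made of its change in Wiberg bond order from end to end of the path; the energies, electronic, in the gas phase, at B3LYP-D3(BJ)/def2-SVP, count from the minimum at the reactant end of the path. 40.7 kcal/mol is the barrier, -19.0 kcal/mol the reaction energy. The saddle point has C3-N1 at 1.83 Å (bond order 0.51) and C3-O2 at 1.72 Å (bond order 0.56). On the mean the two forming and breaking bonds have come 47% of their way at the saddle point; the 111 steps of its class computed alike show a median of 46%, eight of ten between 45% and 47%: this step lies at the upper edge of that span, within a point of its end. These steps split at their median reaction energy, -18.7 kcal/mol: the more downhill half has its saddle points at a median of 46%, the other half at 46%: within a point of each other: in this class the two halves do not part; this step is of the more downhill half. Its class beside two others computed alike, in the order of their median reaction energies; each gives that median and the median of how far the bonds have come at the saddle points: a 1,3-dipolar cycloaddition of an azomethine imine to an alkene, 123 steps: -37.4 kcal/mol, 31%; this step's class, 111 steps: -18.7 kcal/mol, 46%; a 1,3-shift of a silyl group from nitrogen to oxygen, 75 steps: +4.7 kcal/mol, 50%. Eight of ten or more of the steps of this step's class keep within one point of its median; allow for as much on a next step of the class.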